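Start with what sits on the reacting atoms in `C/[C:1](O)=[C:5](/C)N[CH:9]=[O:7]>>C[C:1]1(O)[O:7][CH:9]2N[C:5]21C`: C1 carries a hydroxyl group and a methyl group, C5 carries a methyl group and the nitrogen, and C9 is the formyl carbon on that nitrogen, double-bonded to O7. In this step a carbon-carbon bond forms, a carbon-oxygen bond forms, a carbon-carbon double bond becomes a single bond and a carbon-oxygen double bond becomes a single bond; the steps of its class, steps that start from one molecule, taken from a public data set and computed anew, all share this pattern of bonds between the same elements. The sorting looks at the changing bonds and at which of them share an atom, at nothing beyond in the molecule; the members hold up to 9 non-hydrogen atoms.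

What do you have on the left? You have one open-chain molecule, an enol with C1 and C5 as its double-bonded carbons, and the nitrogen links C5 to the formyl group that holds C9 and O7. And which bonds change? C5-C9 forms, joining the enol carbon that bears the nitrogen to the formyl carbon, and C1-O7 forms, joining the formyl oxygen to the enol carbon that bears the hydroxyl group. C1-C5 drops to a single bond, and C9-O7 drops to a single bond. What do you see at the saddle point? There C1, C5, C9 and O7 form a ring of four atoms. And what is new in the product? You now have a four-membered ring of C1, O7, C9 and C5, sharing C5-C9 with a three-membered ring closed by the nitrogen. C1 now bears two oxygen atoms, O7 bridges C1 and C9, and C5 and C9 are both bonded to the nitrogen and to each other.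

On geometries from B3LYP-D3(BJ)/def2-SVP throughout: electronic energies in the gas phase, with barriers from the minimum at the reactant end of the path. 76.3 kcal/mol at B3LYP/def2-SVP, 76.1 kcal/mol at B3LYP-D3(BJ)/def2-SVP: this step's barrier moves by -0.2 kcal/mol between the two. The 118 steps of its class computed alike show -0.4 kcal/mol in the median for that change, eight of ten between -0.9 kcal/mol and +0.4 kcal/mol: this step lies inside that span. The class's median move is small, -0.4 kcal/mol, so it is the allowance that counts; the barrier at B3LYP-D3(BJ)/def2-SVP of a next step computed alike is estimated by its barrier at B3LYP/def2-SVP with the class's median added, give or take 0.8 kcal/mol: eight of ten or more of the counted steps lay inside. If nothing is added, this step's barrier at B3LYP/def2-SVP is 0.2 kcal/mol off the one at B3LYP-D3(BJ)/def2-SVP; the sum with the median, 75.9 kcal/mol, is 0.2 kcal/mol off, within the allowance. This step is one of the 118 steps counted.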